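Which bonds have to be made here, which have to be given up, and between which labelled atoms? Read the reaction with me: `Fc1ccc([C:5]#[N+:4][O-:3])cc1.C[C:9]#[C:6]Br>>C[c:9]1[o:3][n:4][c:5](-c2ccc(F)cc2)[c:6]1Br`. As drawn, from left to right, this step is a 1,3-dipolar cycloaddition of a nitrile oxide to an alkyne.

Take the molecule on the left, `[O-:3][N+:4]#[C:5]c1ccc(F)cc1`. What is it? You see a benzene ring with fluorine on one carbon and, para to the fluorine, the carbon C5. C5 is tied by a triple bond to N4, and N4 is tied by a single bond to O3. N4 bears a formal plus charge and O3 a formal minus charge. So C5 and O3 are the two ends of a chain of three atoms. The fluorine has no part in any bond that changes: its carbon carries no label.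

And the partner, `C[C:9]#[C:6]Br`? This is a short alkyne. C9 and C6 are joined by the triple bond, C9 carries a methyl group and C6 carries a bromine atom.

What must be made? Two bonds form. C5-C6 is a new carbon-carbon bond, and O3-C9 is a new carbon-oxygen bond. Note how the ends pair up as drawn: O3 bonds to the carbon with the methyl group, and C5 bonds to the carbon with the bromine.

What must be given up? No bond breaks outright. C5-N4 drops to a double bond, and C6-C9 drops to a double bond.

And what do you get? You get `C[c:9]1[o:3][n:4][c:5](-c2ccc(F)cc2)[c:6]1Br`, with no formal charges left and a new ring of five atoms, in which C5 bears the fluorophenyl group, C6 the bromine and C9 the methyl group.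

Counted from the separated molecules; in this class two molecules meet at the saddle point; all at B3LYP-D3(BJ)/def2-SVP in the gas phase, the geometries and harmonic frequencies too. Vibrations keep half a quantum each even at absolute zero: the zero-point energy; its change on the way to the saddle point goes into the barrier. This reaction's barrier: 11.5 kcal/mol in electronic energy, 12.0 kcal/mol with zero-point energy; the correction is +0.5 kcal/mol. 118 reactions of the class are counted: their median correction is +0.6 kcal/mol, and four of five run from +0.3 kcal/mol to +1.0 kcal/mol. A margin of 0.4 kcal/mol around the electronic barrier plus 0.6 kcal/mol took in at least four in five of these reactions: keep it for a further reaction. Here: 12.1 kcal/mol by the sum, 12.0 kcal/mol by the calculation: 0.1 kcal/mol apart, inside the margin.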